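I start from the drawn step: `CC([C@H]([C:9]([O-:3])=O)N(Cc1cccnc1)S(=O)(c1ccc(cc1)OC)=O)C.[CH3:8][Cl:5]>>c1(OC)ccc(cc1)S(=O)(=O)N([C@H](C(C)C)[C:9]([O:3][CH3:8])=O)Cc1cnccc1.[Cl-:5]`.

The change drawn is a substitution of halide by a carboxylate.

The forecaster pictured O3 attacking C8 from the side opposite Cl5. It reasoned that the methyl carbon C8 would add little cost of its own. It thought the carboxylate a fairly weak nucleophile because two oxygens would share its charge. The forecaster expected charge to move from that shared anion to a bare chloride. The forecaster assumed that contacts around the carboxylate would be partly lost as the charge moved toward chlorine. That should keep the barrier from being very small. The step should still release energy, since a carboxylate would be the stronger base and a strong ester bond would form. The barrier should therefore fall somewhat above that of the symmetric chloride exchange. For the transition state the forecaster expected a stretched C8-Cl5. It reasoned that a weakly basic oxygen would need substantial bond formation before chloride could leave, so O3-C8 should not be very long.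

Now I read the drawing myself. In the substrate C9 is the carboxylate carbon, and O3 carries the minus charge. In the chloromethane C8 is bonded to Cl5. Two bonds change as drawn. O3-C8 forms. C8-Cl5 breaks. In the product O3 is bonded to both C9 and C8, and Cl5 is a chloride ion.

Now I want numbers. One convention comes here: the measure is gas-phase electronic energy, from the partners' complex, unless said otherwise. Behind the structures and energies stands the neural network potential OrbMol v2.

How high is the step? The computation finds a barrier of 21.8 kcal/mol. The blind guess of 20.0 kcal/mol for the barrier turned out 1.8 kcal/mol too low. A single initial conformer underlies the barrier.

Next, how far have the bonds changed? GFN2-xTB gave charges and Wiberg bond orders. I read an O3-C8 bond order of 0.35 in the transition structure and a C8-Cl5 bond order of 0.52. Beside them stands a C9-O3 bond order of 1.38.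

Now the charge. The substrate has given up charge at the saddle point, and the chloromethane has taken up charge at the transition state.

I turn to the lengths of the two bonds. The reactant gives C8-Cl5 of length 1.80 Å at the reactant end. The saddle point gives C8-Cl5 at 2.28 Å at the saddle point. The guess of 2.13 Å for C8-Cl5 proved 0.15 Å too short.

Then the other bond. The product gives O3-C8 of length 1.44 Å in the path's last minimum. The saddle point gives an O3-C8 distance of 1.99 Å at the saddle point. The guess of 1.98 Å for O3-C8 proved 0.01 Å too short. The potential approximates ωB97M-V with def2-TZVPD.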